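The nitrile ylide `C[C:6]#[N+:7][CH2-:5]` carries two hydrogens on its methylene end C5, and a methyl group on C6. N7 stands between these two carbons, with the formal positive charge on N7 and the formal negative charge on C5. The alkyne `C[C:2]#[C:1]c1ccccc1Cl` has a methyl group on C2 and an aryl ring on C1, with a chlorine ortho to the point of attachment on that ring. C1 and C2 are joined by the triple bond. Two carbon-carbon bonds must form, and the ends of the ylide can meet the alkyne in two ways.

Path 1 is drawn as `C[C:6]#[N+:7][CH2-:5].C[C:2]#[C:1]c1ccccc1Cl>>C[C:6]1=[N:7][CH2:5][C:1](c2ccccc2Cl)=[C:2]1C`: C6-C2 and C5-C1 form. The aryl-bearing carbon then stands next to the methylene carbon, and the two methyl-bearing carbons stand next to each other. Path 2 is drawn as `C[C:6]#[N+:7][CH2-:5].C[C:2]#[C:1]c1ccccc1Cl>>C[C:6]1=[N:7][CH2:5][C:2](C)=[C:1]1c1ccccc1Cl`: C6-C1 and C5-C2 form. Here the aryl-bearing carbon is bonded to C6, and the methyl-bearing C2 to C5. Each product holds a five-membered ring.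

The forecaster reasoned that C5 would be the nucleophilic end of the ylide and C6 the electrophilic end, which is probably mistaken, since the nucleophilic end of a simple nitrile ylide is usually the nitrile carbon, here C6. It reasoned that C2 would have the larger weight in the empty frontier orbital of the alkyne. From these premises the forecaster argued that the best matched pairing would join C5 to C2 and C6 to C1. The forecaster thought that partial charge at C1 would spread into the aryl ring on that pairing. Path 2 would bring the methyl group on C6 toward the chlorinated ring. The forecaster judged that this cost would not overturn the electronic matching it had assumed. The forecaster expected that path 2 would have the lower barrier.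

What follows is electronic energy at ωB97M-V/def2-TZVP on geometries from B3LYP-D3(BJ)/def2-SVP in the gas phase wherever nothing else is named, with each barrier counted from the separated molecules. The blind forecast that path 2 would have the lower barrier does not hold: the barrier in electronic energy above the separated molecules at ωB97M-V/def2-TZVP//B3LYP-D3(BJ)/def2-SVP in the gas phase on path 1, 8.1 kcal/mol, and that on path 2, 7.4 kcal/mol, are about the same. Set side by side in the calculation, the barrier in electronic energy above the separated molecules at ωB97M-V/def2-TZVP//B3LYP-D3(BJ)/def2-SVP in the gas phase of path 2 and that of path 1 lie 0.7 kcal/mol apart, which counts as about the same. Path 2 and path 1 lie too close to name a winner.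

The saddle points can now be read for the distances between the reacting carbons. On path 1 the pairs in question are C6 with C2 and C5 with C1. C6-C2 at the transition state of path 1, 2.33 Å, is shorter than C5-C1, 2.63 Å. Path 2 pairs the ends of the ylide with the alkyne carbons the other way round, C6 with C1 and C5 with C2. C6-C1 at the transition state of path 2, 2.50 Å, is longer than C5-C2, 2.46 Å.

The next question is how far the bonds have changed at these two geometries, and for this the bond orders are of Wiberg's kind, in the IAO basis, at B3LYP-D3(BJ)/def2-SVP. The two paths are about the same in the mean share of their change in bond order that the two forming bonds have made and the synchronicity, all at the transition state. The transition state is early in both paths.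

The two products are isomers, `CC1=NCC(c2ccccc2Cl)=C1C` and `CC1=NCC(C)=C1c1ccccc1Cl`, with the aryl ring and the methyl group on exchanged ring positions. The reaction energy in electronic energy between the separate, relaxed molecules of the two sides at ωB97M-V/def2-TZVP//B3LYP-D3(BJ)/def2-SVP in the gas phase on path 1, -95.2 kcal/mol, and that on path 2, -95.9 kcal/mol, are about the same.

The two barriers can be read once more from the computed energies of the optimised structures: the barrier in electronic energy above the separated molecules at B3LYP-D3(BJ)/def2-SVP in the gas phase on path 1, 4.4 kcal/mol, and that on path 2, 3.9 kcal/mol, are about the same.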